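Bonds to make and break in `CCOC(=O)[C:4]([CH:2]=[CH2:9])=[N+:5]=[N-:3]>>CCOC(=O)[C:4]1=[CH:2][CH2:9][N:3]=[N:5]1`: C9-N3 is the new bond, and no pair of atoms comes apart. As drawn, from left to right, this step is a 1,5-electrocyclisation of a vinyldiazo compound to a 3H-pyrazole. Notes on the left side first: it is an open chain, and C4 carries three things, the ethyl ester group, the vinyl group and the diazo unit. In the vinyl group, C2 bears one hydrogen and is double-bonded to C9, a methylene end with two hydrogens. The diazo unit is drawn with C4 double-bonded to N5, which has the positive formal charge, and N5 double-bonded to the terminal N3, which has the negative one. Now the right side, which carries no formal charges. It is a five-membered ring with two neighbouring nitrogens. Going round, the ring runs C4, C2, C9, N3, N5 and back to C4, with N3 double-bonded to N5. C9-C2 drops to a single bond. C2-C4 rises to a double bond, inside the ring. The link from C4 to its nitrogen is drawn single here. The ester group is the only substituent on the ring, and C2 is the one ring carbon with a single hydrogen.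

The geometries come from B3LYP-D3(BJ)/def2-SVP and stay the same at both levels; all energies are electronic energies in the gas phase; reaction energies are differences between the reactant and the product, each at its lowest located minimum. For this step the calculation gives a reaction energy of 1.1 kcal/mol at B3LYP-D3(BJ)/def2-SVP and of -6.7 kcal/mol at ωB97M-V/def2-TZVP, a shift of -7.8 kcal/mol; so the reaction energy changes sign with the level. Within the class, over 97 counted steps, the shift has a median of -6.7 kcal/mol, eight of ten from -7.8 kcal/mol to -5.7 kcal/mol; among those counted, this step lies at the lower end of that span. With a further step of this class in hand, its reaction energy at B3LYP-D3(BJ)/def2-SVP less 6.7 kcal/mol stands for the one at ωB97M-V/def2-TZVP, give or take 1.1 kcal/mol, that span's farthest reach from its median; the margin tells how well the one level can stand in for the other in this class, not how accurate either is. Worked on this step, 1.1 kcal/mol less 6.7 kcal/mol makes -5.6 kcal/mol, where ωB97M-V/def2-TZVP gives -6.7 kcal/mol, a gap of 1.1 kcal/mol, inside the margin.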